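`C[Si](C)(C)[C:5]1=[C:3](Cl)[CH2:1][N:8]=[N:4][CH2:9]1>>C[Si](C)(C)[C:5]([C:3](Cl)=[CH2:1])=[CH2:9].[N:8]#[N:4]`

`O=[N+]([O-])[C:5]1=[C:3](Cl)[CH2:1][N:8]=[N:4][CH2:9]1>>O=[N+]([O-])[C:5]([C:3](Cl)=[CH2:1])=[CH2:9].[N:8]#[N:4]`

The two reactions drawn here belong to one class: read from left to right, each is a retro-Diels-Alder loss of dinitrogen from a 3,6-dihydropyridazine to a diene.

The single change between the two structures is the group on C5: the trimethylsilyl member has silicon bonded to C5, with three methyl groups on that silicon, and the nitro member has the nitrogen of a nitro group bonded to C5. Each reactant is a six-membered ring of four carbons and two nitrogens, running C5, C3, C1, N8, N4, C9 and back to C5. C1 and C9 are methylene carbons, C3 carries a chlorine, and double bonds join N4 to N8 and C3 to C5. In both members two bonds break, C1-N8 and C9-N4, and the drawing shows none forming. C1-C3 and C5-C9 rise to double bonds, N4-N8 rises to a triple bond, and C3-C5 drops to a single bond. The changed group stands on C5, which is an end of neither breaking bond: C5 is the direct neighbour of C9, and C3 lies between it and C1. The products are dinitrogen, from N4 and N8, and an open chain of four carbons, C1, C3, C5, C9, with a double bond at each end, the chlorine on C3 and the varied group on C5.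

Both kinds of energy rest on the geometries computed at B3LYP-D3(BJ)/def2-SVP, and the harmonic frequencies are computed there too; all barriers here come from one level, B3LYP-D3(BJ)/def2-SVP, in the gas phase; gaps of 1.0 kcal/mol or less are left uncalled; for either member a barrier is the height above the reactant at its lowest located minimum; 298.15 K and 1 atm, ideal gas, are the conditions of the free energies.

The barriers in electronic energy are 10.8 kcal/mol for the trimethylsilyl member and 9.7 kcal/mol for the nitro member, a gap of 1.1 kcal/mol with the nitro member as the lower.

In free energy the barrier is 9.0 kcal/mol for the trimethylsilyl member and 8.1 kcal/mol for the nitro member; the gap, 0.9 kcal/mol, is too close to call.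

Going from electronic energy to free energy, the barrier of the trimethylsilyl member moves by -1.8 kcal/mol, that of the nitro member by -1.6 kcal/mol; taken as the nitro member's barrier less the trimethylsilyl member's, the gap is -1.1 kcal/mol in electronic energy and -0.9 kcal/mol in free energy, a move of 0.2 kcal/mol.

Over 315 counted pairs, made of 253 reactions of this class, by size, the median move is 1.8 kcal/mol for a barrier and 0.4 kcal/mol for a gap, and eight gaps of ten move by 0.7 kcal/mol or less; among the 144 pairs with a called gap in electronic energy the order is the same in free energy for 120, the other way round for none and too close to call for 24; this pair is one of those counted.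

When a further pair of the class is taken up, what the gap is in electronic energy serves as the estimate in free energy, and 0.7 kcal/mol is what eight of ten keep within; a single barrier is another matter: its median move, 1.8 kcal/mol, is at least twice the gap's, 0.4 kcal/mol; these numbers are on the change of the kind of energy alone, not on how true the harmonic treatment is.

With 0.2 kcal/mol, the move of this pair's gap lies within the 0.7 kcal/mol that eight of ten keep; the order of the two is called in electronic energy and too close to call in free energy.

How often such an estimate holds was counted on some computed cases of the class; for further cases it may hold less often.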